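The bonds to be made and broken carry the labels of the reaction `CC(C)/[CH:9]=[CH:7]/[CH2:3][B:8]1OCCO1>>CC(C)[C@@H:9]([CH:7]=[CH2:3])[B:8]1OCCO1`. The step drawn here, read from left to right, is a 1,3-borotropic shift of an allylboron compound. The bond to be made is B8-C9, and the bond to be broken is B8-C3. Two carbon-carbon bonds change their drawn order in the same step: C3-C7 rises to a double bond, and C7-C9 drops to a single bond. One molecule stands on each side of the arrow, and the two structures are isomers, neutral as drawn. The reactant is an open-chain alkene that carries boron on the methylene carbon C3. C3 is bonded to B8 and to C7 and bears two hydrogens. C7 bears one hydrogen and is joined to C9 by a double bond, drawn trans. C9 bears one hydrogen and an isopropyl group. Boron has three neighbours in the reactant: the methylene carbon and two oxygens. The ring that holds the boron has five members: the boron, two oxygens and two methylene carbons. None of the bonds of that ring stands among the bonds that change, and the isopropyl group likewise keeps all its bonds. In the product, B8 stands on C9, which now bears boron, the isopropyl group, one hydrogen and C7, and is a stereocentre, drawn with one configuration. C3 is now a terminal methylene end, double-bonded to C7, so the product carries a vinyl group on the carbon that holds the boron. Counted from the reactant at its lowest located minimum: electronic energies, gas phase, geometries from B3LYP-D3(BJ)/def2-SVP throughout. 41.5 kcal/mol at B3LYP-D3(BJ)/def2-SVP, 40.3 kcal/mol at ωB97M-V/def2-TZVP: this step's barrier moves by -1.2 kcal/mol between the two. In its class, 131 steps computed alike, the same change comes to -1.6 kcal/mol in the median and to between -2.9 kcal/mol and -0.5 kcal/mol in eight of ten: this step lies inside that span. What to allow for on a next step of this class computed alike: 1.3 kcal/mol around the barrier at B3LYP-D3(BJ)/def2-SVP with the class's median added, as in eight of ten or more of these steps. For this step the sum is 39.9 kcal/mol and the barrier at ωB97M-V/def2-TZVP 40.3 kcal/mol: 0.4 kcal/mol apart, within the allowance; without the median added the miss is 1.2 kcal/mol; this step is one of the 131 steps counted.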